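The forecaster could see the drawn structures, the list of bonds that change, and the method and medium of the calculation; it could see no energy, no distance and no bond order. The starting molecule is `CC(=O)CC(=O)ON`, an open chain in which a methyl ketone and an ester group are joined through one methylene carbon. With labels it reads `C[C:6](C[C:9](=O)[O:1]N)=[O:8]`. C6 is the ketone carbon and O8 its oxygen. C9 is the ester carbon, and O1 is the single-bonded ester oxygen, which carries the amino group. The product is `C[C@@:6]1([O:1]N)C[C:9](=O)[O:8]1`, a lactone with a ring of four atoms as drawn, made of C6, the methylene carbon, C9 and O8. To get there, C6-O1 forms, C9-O8 forms and C9-O1 breaks. C6-O8 drops to a single bond. In sum O1 moves with its amino group from C9 to C6, and O8 takes the vacated place on C9. The reacting atoms C6, O8, C9 and O1 close a ring of four atoms at the transition state.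

From these structures the forecaster reasoned that all the bond changes would happen in one tightly folded arrangement. It argued that both carbonyl groups would have to pyramidalise at once. It thought that O1 would have to bridge C6 and C9 while its old bond was only partly broken. The forecaster judged that the amino group would make O1 a fair leaving group and that the methyl group on C6 would stabilise developing positive character there. It expected that neither help would make up for what the ketone gives up and for the cost of closing a small ring. A high barrier was therefore expected. The forecaster assumed that the lactone would be considerably less stable than the open chain, so it expected a transition state that resembles the product. It expected both new carbon-oxygen bonds to be fairly short there. It also reasoned, mistakenly, that an acyl carbon should accept a nucleophilic oxygen more readily than a ketone carbon (in fact a ketone is normally more electrophilic than an ester), so it guessed that the bond from O8 to C9 would be the shorter of the two.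

The geometry of the saddle point comes before its energy. The optimised structure has a single imaginary frequency of 433i cm-1, and the path runs in one stage. The bond that brings O1 to the ketone carbon appears with a C6-O1 distance of 1.65 Å at the transition state, against a C6-O1 distance of 1.39 Å at the product end of the path. The blind forecast of 1.95 Å for C6-O1 at the transition state is 0.30 Å longer than the calculated value. The ring-closing bond on the acyl side is found with a C9-O8 distance of 2.05 Å, and the finished lactone has a C9-O8 distance of 1.37 Å at the product end of the path. For this second distance, the blind forecast of 1.85 Å for C9-O8 at the transition state is 0.20 Å shorter than the calculated value. The guess that C9-O8 would be the shorter of the two new bonds at the transition state does not hold. The bond that gives way shows a C9-O1 distance of 1.92 Å, while the open chain has a C9-O1 distance of 1.35 Å at the reactant end of the path.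

How far has each bond come at this point? Here charges are IAO charges and bond orders are Wiberg bond orders in the IAO basis, at B3LYP-D3(BJ)/def2-SVP. By that count, C6-O1 stands at 61% of its change in bond order at the transition state, and C9-O8 stands at 27% of its change in bond order. For the breaking bond, C9-O1 stands at 67% of its change in bond order. The carbonyl bond of the former ketone is left as C6-O8 with a bond order of 1.27. The oxygen of that bond carries a charge of -0.39 e on O8 at the reactant end of the path and then a charge of -0.57 e on O8 at the transition state. Over the whole set, the three forming and breaking bonds have made 52% of their change in bond order on average. On the place of the saddle point along the path, the blind forecast that the transition state would be late does not hold: this is a central transition state.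

What remains is the height of the climb. Throughout, energies are given in electronic energy at ωB97M-V/def2-TZVP//B3LYP-D3(BJ)/def2-SVP in the gas phase, unless something else is named, and a barrier is counted from the minimum at the reactant end of the path. The lactone lies at a reaction energy of 7.8 kcal/mol in electronic energy between the minima at the two ends of the path at ωB97M-V/def2-TZVP//B3LYP-D3(BJ)/def2-SVP in the gas phase. The calculation gives a barrier of 60.9 kcal/mol in electronic energy above the minimum at the reactant end of the path at ωB97M-V/def2-TZVP//B3LYP-D3(BJ)/def2-SVP in the gas phase. Set against that figure, the blind forecast of 48.0 kcal/mol for the barrier in electronic energy above the minimum at the reactant end of the path at ωB97M-V/def2-TZVP//B3LYP-D3(BJ)/def2-SVP in the gas phase lies 12.9 kcal/mol under the calculated value.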